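`c1[c:6]([c:8]([cH:5]c(-c2c3c(nnc2)n(CC)cn3)c1)-[c:1]1[cH:7]cc(c[c:2]1[O:9]C)C#N)[F:10]`

The bond C8-C1 is the part that moves: it joins a six-membered ring carrying a methoxy group and a cyano group to a six-membered ring carrying a fluorine and a fused heteroaryl group with an ethyl group on nitrogen. `c1[c:6]([c:8]([cH:5]c(-c2c3c(nnc2)n(CC)cn3)c1)-[c:1]1[cH:7]cc(c[c:2]1[O:9]C)C#N)[F:10]` No bond forms or breaks: this is a biaryl-type turn through the plane. Next to the axis, C6 bears a fluorine, C5 bears a hydrogen, C2 bears a methoxy group and C7 bears a hydrogen. In the flat form C6 lines up with C7, and C5 with C2. Coordinates and energies were produced by a neural network potential, OrbMol v2.

The forecaster read the drawing as a lightly hindered biaryl, with a single ortho group on each ring, only hydrogens at the remaining ortho positions, and no real locking. In the flat form in question the substituents lay on opposite sides, with the fluorine meeting H7 and the methoxy oxygen meeting H5, and neither substituent had to pass the other. Each contact set a small atom against a hydrogen, and the forecaster judged both partly compensated by weak electrostatic attraction, since the cyano group and the heteroaryl substituent polarised the ring hydrogens. The methoxy methyl was placed in its ring plane, pointing away from the bond, leaving only the oxygen lone pairs facing H5. The cost of flattening was taken as the usual hydrogen-type clash of the parent biaryl, increased by the larger ortho atoms, while conjugation between the rings, helped by push-pull involving the cyano group, recovered a little and the angles at C1 and C8 splayed to relieve strain. The start was pictured as twisted clearly more than the parent biaryl yet short of perpendicular, a compromise in a shallow well between conjugation and contact relief.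

The computed path runs as follows. The potential approximates ωB97M-V in def2-TZVPD. The angle between the two ring planes is about 50° in the starting form, 0° at the top of the barrier and about 55° in the final form. The guess of 50° for the twist at the start met the computed value. The dihedral angle C6-C8-C1-C2 measures 180° at the top of the barrier. In the starting form C8-C1 is 1.48 Å, at the top of the barrier 1.50 Å, in the final form 1.48 Å. In the starting form the angle C8-C1-C2 is 120°, at the top of the barrier 124°, in the final form 121°. On the edge where C6 faces C7, the closest contact at the top of the barrier is F10···H7 at 1.94 Å. On the edge where C5 faces C2, the closest contact at the top of the barrier is H5···O9 at 1.94 Å. Gas-phase electronic energy is meant, counted from the first minimum, where nothing else is named. The turn costs a barrier of 7.6 kcal/mol in electronic energy. The path was traced from a single starting conformer. For the barrier in electronic energy the guess stood at 3.6 kcal/mol, 4.0 kcal/mol too low. The same turn carries 8.6 kcal/mol as the free energy of activation at 298 K (low modes treated after Grimme). End minus start comes to 0.4 kcal/mol in electronic energy, and the two count as level. The free energy of the step at 298 K comes to 0.4 kcal/mol. The passage with C6 facing C2 was not computed.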